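`CO[C:6]1=[N:9][C@H:7](c2ccco2)[CH2:2]1>>CO[C:6](/[N:9]=[CH:7]/c1ccco1)=[CH2:2]`

`CO[C:6]1=[N:9][C@H:7](C2OCCO2)[CH2:2]1>>CO[C:6](/[N:9]=[CH:7]/C1OCCO1)=[CH2:2]`

Read from left to right, both reactions drawn here are of one class: each is a four-electron ring opening of a 1-azetine.

The single change between the two structures is the group on C7: the 2-furyl member carries a 2-furyl group there, the 1,3-dioxolan-2-yl member a 1,3-dioxolan-2-yl group. The 2-furyl group is a five-membered ring with one oxygen, bonded through the carbon next to that oxygen; the 1,3-dioxolan-2-yl group is a saturated five-membered ring with two oxygens, bonded through the carbon between them. Each reactant is a four-membered ring of three carbons and one nitrogen, with one carbon-nitrogen double bond. In that ring, C6 is double-bonded to N9, N9 is bonded to C7, C7 to the methylene carbon C2, and C2 back to C6; C6 bears a methoxy group, and C7 bears one hydrogen beside the varied group. In both members C2-C7 breaks. C2-C6 rises to a double bond, N9-C7 rises to a double bond, and C6-N9 drops to a single bond. The varied group stands directly on C7, one end of the breaking bond. Each product is an open chain running from the methylene end at C2 through C6 and N9 to C7.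

Each structure is the one optimised at B3LYP-D3(BJ)/def2-SVP, whatever the level of its energy; the barriers are given in electronic energy, in the gas phase; for either member a barrier is the height above the reactant at its lowest located minimum; two barriers that lie 1.0 kcal/mol or less apart count as too close to call.

The barriers at B3LYP-D3(BJ)/def2-SVP are 27.4 kcal/mol for the 2-furyl member and 38.1 kcal/mol for the 1,3-dioxolan-2-yl member; the 2-furyl member's is the lower by 10.7 kcal/mol.

At B3LYP-D3(BJ)/def2-TZVP the barrier is 26.3 kcal/mol for the 2-furyl member and 36.0 kcal/mol for the 1,3-dioxolan-2-yl member; between the two lies a gap of 9.7 kcal/mol, the 2-furyl member being the lower.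

With the change of level the 2-furyl member's barrier moves by -1.1 kcal/mol and the 1,3-dioxolan-2-yl member's by -2.1 kcal/mol; the 1,3-dioxolan-2-yl member's barrier less the 2-furyl member's makes a gap of +10.7 kcal/mol before the change and of +9.7 kcal/mol after, a move of 1.0 kcal/mol.

With 399 pairs of 336 reactions of this class counted, the same change of level moves a barrier by 1.3 kcal/mol in the median and a pair's gap by 0.3 kcal/mol, sizes without sign; eight of ten gaps move by 1.0 kcal/mol or less; among the 266 pairs with a called gap at B3LYP-D3(BJ)/def2-SVP the order is the same at B3LYP-D3(BJ)/def2-TZVP for 243, the other way round for none and too close to call for 23; this pair is among those counted.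

When a further pair of the class is taken up, the gap at B3LYP-D3(BJ)/def2-TZVP is usually found within 1.0 kcal/mol of the gap at B3LYP-D3(BJ)/def2-SVP; a barrier by itself moves by 1.3 kcal/mol in the median, at least twice as far as a gap (0.3 kcal/mol); these numbers are on the change of level alone, not on how true either level is.

For this pair the gap's move is 1.0 kcal/mol: within the 1.0 kcal/mol that covers eight cases of ten; and the order stands: the lower barrier is the 2-furyl member's at B3LYP-D3(BJ)/def2-SVP and at B3LYP-D3(BJ)/def2-TZVP.

How often such an estimate holds was counted on some computed cases of the class; for further cases it may hold less often.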